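`C/[N:9]=[N+:2](\C)[N-:8]C(=O)C(F)(F)F.c1cc([C:4]#[CH:6])co1>>C[N:9]1[N:2](C)[N:8](C(=O)C(F)(F)F)[CH:6]=[C:4]1c1ccoc1`

`COC(=O)[N-:8]/[N+:2](C)=[N:9]/C.c1cc([C:4]#[CH:6])co1>>COC(=O)[N:8]1[N:2](C)[N:9](C)[C:4](c2ccoc2)=[CH:6]1`

Read from left to right, both reactions drawn here are of one class: each is a 1,3-dipolar cycloaddition of an azimine to an alkyne.

The single change between the two structures is the group on N8: the trifluoroacetyl member carries a trifluoroacetyl group there, a carbonyl with a trifluoromethyl group on its carbon, and the methoxycarbonyl member carries a methoxycarbonyl group, a carbonyl with a methoxy group on its carbon. Everything else is shared. The azimine in each member is a chain of three nitrogens, N9, N2 and N8. N9 bears a methyl group and is drawn double-bonded to N2. N2 bears the second methyl group and the formal positive charge. N8 bears the formal negative charge and the changed group. The partner in both members is the same terminal alkyne: C4 holds a furan ring, C6 holds a hydrogen, and a triple bond joins the two. Two bonds form, N9-C4 and N8-C6, and neither reaction as drawn breaks a bond outright. N9-N2 drops to a single bond, and C4-C6 drops to a double bond. The changed group sits directly on a reacting atom: N8 is one end of the new bond N8-C6. Each product is a ring of five atoms, three nitrogens in a row closed by C4 and C6, and every substituent stays on the atom that held it.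

A gap is called only where it is larger than 1.0 kcal/mol; the kind of energy and the medium stay the same throughout: electronic energy, in the gas phase; for either member a barrier is the height above the separated molecules; both levels use one set of geometries, optimised at B3LYP-D3(BJ)/def2-SVP. At M06-2X/def2-TZVP one finds a barrier of 14.2 kcal/mol for the trifluoroacetyl member and of 12.5 kcal/mol for the methoxycarbonyl member; the methoxycarbonyl member's is the lower by 1.7 kcal/mol. At ωB97M-V/def2-TZVP the barrier is 12.4 kcal/mol for the trifluoroacetyl member and 11.5 kcal/mol for the methoxycarbonyl member; at 0.9 kcal/mol apart the two are too close to call. Between M06-2X/def2-TZVP and ωB97M-V/def2-TZVP the two barriers move by -1.8 kcal/mol (the trifluoroacetyl member) and -1.0 kcal/mol (the methoxycarbonyl member): the gap (the methoxycarbonyl member's barrier less the trifluoroacetyl member's) goes from -1.7 kcal/mol to -0.9 kcal/mol and so moves by 0.8 kcal/mol. Among 570 counted pairs that 377 reactions of the class form, by size, the median move is 1.0 kcal/mol for a barrier and 0.4 kcal/mol for a gap, and eight gaps of ten move by 0.8 kcal/mol or less; of the 402 pairs whose gap is called at M06-2X/def2-TZVP, the order at ωB97M-V/def2-TZVP is the same in 358, the reverse in none and too close to call in 44; the count takes in this pair too. With a further pair of the class in view, the gap at ωB97M-V/def2-TZVP is usually found within 0.8 kcal/mol of the gap at M06-2X/def2-TZVP; against a gap's 0.4 kcal/mol, a barrier's own median move is 1.0 kcal/mol: twice as much or more; how true either level is lies outside these numbers. The gap of this pair moves by 0.8 kcal/mol, which lies within the 0.8 kcal/mol that covers eight cases of ten; the pair's order, called at M06-2X/def2-TZVP, comes too close to call at ωB97M-V/def2-TZVP.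

How often such an estimate holds was counted on some computed cases of the class; for further cases it may hold less often.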